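Let us read what sits around the reacting atoms in `CC(=O)N(C)c1cc[c:5](-[c:1]2[n:4][o:9][c:2](=O)[o:7]2)s1>>CC(=O)N(C)c1cc[c:5]([N:4]=[C:1]=[O:7])s1.O=[C:2]=[O:9]`. On the left, C1 belongs to a five-membered ring, bonded to N4 and O7, and it carries the thiophene ring through C5. C5 sits next to the ring sulfur. The other carbon next to that sulfur bears a nitrogen with a methyl and an acetyl group. Back in the five-membered ring, N4 is bonded to O9, O9 to C2, and C2 carries a carbonyl oxygen and closes the ring through O7. On the right, C5 carries N4, N4 is joined to C1, and C2 has left with O9 as carbon dioxide. So C5-C1 breaks, C5-N4 forms, N4-O9 breaks and C2-O7 breaks. C1-O7 rises to a double bond and O9-C2 rises to a double bond.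

As drawn, from left to right, this step is a loss of carbon dioxide from a dioxazolone to an isocyanate (the Lossen type).

What might this cost us? The forecaster reasoned that cleavage of the nitrogen-oxygen bond would set the barrier. It expected help from the thienyl group bridging C1 and N4. The forecaster thought the amide nitrogen on the far side of the thiophene should lower the barrier, and it judged that heating short of extreme temperatures would be enough. The forecaster expected the step to run energetically downhill because the reactant carried a weak nitrogen-oxygen single bond. It reasoned that carbon dioxide would be a very stable product, and it thought the two double bonds to C1 would be strong.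

Time to put numbers on the board. The setting, unless another is named: electronic energy, ωB97M-V/def2-TZVP//B3LYP-D3(BJ)/def2-SVP, the gas phase, with a barrier measured from the reactant at its lowest located minimum. For the climb itself, the calculation gives a barrier that comes to 43.0 kcal/mol above the reactant at its lowest located minimum, in electronic energy at ωB97M-V/def2-TZVP//B3LYP-D3(BJ)/def2-SVP in the gas phase. The blind forecast of 33.0 kcal/mol for the barrier in electronic energy above the reactant at its lowest located minimum at ωB97M-V/def2-TZVP//B3LYP-D3(BJ)/def2-SVP in the gas phase came out 10.0 kcal/mol too low.

Where does our count begin? One molecule stands on the left, so the count starts from that one molecule. Counting from the path's own end, we find a barrier that comes to 43.0 kcal/mol above the minimum at the reactant end of the path, in electronic energy at ωB97M-V/def2-TZVP//B3LYP-D3(BJ)/def2-SVP in the gas phase.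

Now we keep the geometries and change the method. With the saddle point and the minima on both sides kept as optimised at B3LYP-D3(BJ)/def2-SVP, the barrier in electronic energy above the reactant at its lowest located minimum in the gas phase comes to 38.9 kcal/mol at B3LYP-D3(BJ)/def2-SVP, 37.9 kcal/mol at B3LYP/6-31G(d), 47.4 kcal/mol at M06-2X/def2-TZVP, 40.7 kcal/mol at ωB97X-D/6-311+G(d,p) and 43.0 kcal/mol at ωB97M-V/def2-TZVP. Two of these we set against the method that produced the geometries. Set against B3LYP-D3(BJ)/def2-SVP, M06-2X/def2-TZVP//B3LYP-D3(BJ)/def2-SVP raises the barrier, counted from the reactant at its lowest located minimum, by 8.5 kcal/mol; both barriers are in electronic energy in the gas phase. Set against B3LYP-D3(BJ)/def2-SVP, ωB97X-D/6-311+G(d,p)//B3LYP-D3(BJ)/def2-SVP raises the barrier, counted from the reactant at its lowest located minimum, by 1.8 kcal/mol; both barriers are in electronic energy in the gas phase.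

That leaves the overall balance of the step. The blind forecast of -62.0 kcal/mol for the reaction energy in electronic energy between the separate, relaxed molecules of the two sides at ωB97M-V/def2-TZVP//B3LYP-D3(BJ)/def2-SVP in the gas phase came out 27.0 kcal/mol too low. The step ends with a reaction energy that comes to -35.0 kcal/mol between the separate, relaxed molecules of the two sides, in electronic energy at ωB97M-V/def2-TZVP//B3LYP-D3(BJ)/def2-SVP in the gas phase. Its path gives a reaction energy that comes to -37.4 kcal/mol between the minima at the two ends of the path, in electronic energy at ωB97M-V/def2-TZVP//B3LYP-D3(BJ)/def2-SVP in the gas phase. The calculation adds a reaction energy that comes to -42.4 kcal/mol between the minima at the two ends of the path, in electronic energy at B3LYP-D3(BJ)/def2-SVP in the gas phase.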